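What changes in the elimination `CS[C:4](=[S:1])[O:5][CH2:8][CH2:9]CC#N>>CS[C:4]([SH:1])=[O:5].N#CC[CH:9]=[CH2:8]` when the cyanomethyl group on C9 gives way to a 4-cyanophenyl group, as in `CS[C:4](=[S:1])[O:5][CH2:8][CH2:9]c1ccc(C#N)cc1>>CS[C:4]([SH:1])=[O:5].N#Cc1ccc([CH:9]=[CH2:8])cc1`?

Both reactions keep the same reacting core: the methylthio group on C4, the sulfur S1 double-bonded to C4, the oxygen O5, the methylene carbon C8, and C9 with its hydrogen H9. In both, H9-S1 forms, H9-C9 breaks and C8-O5 breaks, while C9-C8 rises to a double bond, O5-C4 rises to a double bond and C4-S1 drops to a single bond. The six atoms S1, C4, O5, C8, C9 and H9 make up the ring through which this happens. What differs is the group on C9. It sits directly on the carbon whose bond to H9 breaks.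

Two questions stand open. How high is the barrier in each reaction, and which bonds respond at the transition state?

Throughout, the level is ωB97M-V/def2-TZVP//B3LYP-D3(BJ)/def2-SVP in the gas phase, the energies are given in electronic energy and a barrier is counted from the reactant at its lowest located minimum, unless something else is named. In the calculation, going from the cyanomethyl member to the 4-cyanophenyl member lowers the barrier in electronic energy above the reactant at its lowest located minimum at ωB97M-V/def2-TZVP//B3LYP-D3(BJ)/def2-SVP in the gas phase by 2.8 kcal/mol, from 46.1 kcal/mol to 43.3 kcal/mol.

For a look at the transition states, charges are IAO charges and bond orders are Wiberg bond orders in the IAO basis, at B3LYP-D3(BJ)/def2-SVP. The group stands on C9. The bonds to ask about next are H9-C9 and H9-S1, which share the hydrogen H9. The two members are about the same in the share of its change in bond order that H9-S1 has made, the share of its change in bond order that H9-C9 has made, the charge on H9, the charge on C8 and the charge on O5, all at the transition state.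

Then comes C8-O5, the breaking bond on the neighbour of C9. How far has it come? The share of its change in bond order that C8-O5 has made at the transition state of the cyanomethyl member, 64%, is larger than that at the transition state of the 4-cyanophenyl member, 58%. Which bonds stand in front within the cyanomethyl member? At the transition state of the cyanomethyl member, C8-O5 is further along than H9-S1, and at the transition state of the cyanomethyl member, H9-C9 is less advanced than C8-O5.

The charges at the two ends of the moving hydrogen come next. The calculation places -0.25 e on C9 at the transition state of the cyanomethyl member against -0.27 e on C9 at the transition state of the 4-cyanophenyl member. At the sulfur end, the charge on S1 at the transition state of the 4-cyanophenyl member, -0.15 e, is more positive than that at the transition state of the cyanomethyl member, -0.18 e.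

Where on the path do the saddle points stand? The transition state is central in both members.

The step ends in the separated products, and the reaction energy in electronic energy between the separate, relaxed molecules of the two sides at ωB97M-V/def2-TZVP//B3LYP-D3(BJ)/def2-SVP in the gas phase for the cyanomethyl member, 12.6 kcal/mol, is higher than that for the 4-cyanophenyl member, 10.9 kcal/mol.

One further pair of barriers remains: the barrier in electronic energy above the reactant at its lowest located minimum at B3LYP-D3(BJ)/def2-SVP in the gas phase for the cyanomethyl member, 41.0 kcal/mol, is higher than that for the 4-cyanophenyl member, 37.4 kcal/mol.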